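Here is today's step, and I want you to read it from the structures alone: `C/[N+:1]([CH2-:9])=[CH:6]\[C:8](C)=O.C[C:4]#[C:7]c1ccoc1>>C[N:1]1[CH2:9][C:7](c2ccoc2)=[C:4](C)[C@H:6]1[C:8](C)=O`.

A forecaster seeing only these structures would look first at the two carbons on either side of N1, namely C9 and C6, and would ask how differently they should behave.

The step drawn here, read from left to right, is a 1,3-dipolar cycloaddition of an azomethine ylide to an alkyne.

Partner A is `[CH2-:9]/[N+:1](C)=[CH:6]/[C:8](C)=O`, which bears N1, C6, C8 and C9, and partner B is `C[C:4]#[C:7]c1ccoc1`, which bears C4 and C7.

Now read the drawing with me. N1 bears a methyl group and a formal positive charge. C9 is a methylene end with a formal negative charge, and C6 carries the acetyl group, whose carbonyl carbon is C8. On the other molecule, C7 carries the furan ring and C4 carries a methyl group. The bonds C6-C4 and C9-C7 form, N1-C6 goes from double to single, and C4-C7 is drawn triple on the left and double on the right. The product holds a five-membered ring with one nitrogen in it.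

Which of the two forming bonds should be the shorter at the transition state? The forecaster reasoned, mistakenly, that C9 had nothing to spread its charge over, when in this ylide the charge is shared with C6 and the acetyl group. On the forecaster's view, C9 should be the more nucleophilic end, and it should close onto C7, where the furan ring was wrongly thought able to carry the developing charge; attack at C7 would build that charge on C4, which bears only a methyl group. The acetyl group was thought to make C6 less nucleophilic. The forecaster concluded that C9-C7 would be clearly shorter than C6-C4.

How high a barrier should you expect? The forecaster judged that only an aryl ring activated the alkyne and that the acetyl group damped partner A. It concluded that this would be no very fast step. It also reasoned that the linear alkyne would bend readily and that partner A would stay strongly nucleophilic, which should keep the climb fairly easy. It assumed that the complex of the two partners would already collect some stabilisation and would lower the starting point. From these thoughts the forecaster inferred a number for the barrier.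

And the look of the transition state? The forecaster pictured both forming bonds as still long, with the alkyne only slightly bent and partner A only slightly pyramidalised. It concluded that the transition state would be early.

Turn now to the calculation, where the path runs in one stage. A word on shape comes first: the transition state here is the s-cis one, with the oxygen of the carbonyl group on C6 on the same side of its bond to C6 as the double bond to N1.

Start with the new bonds. The optimised structure shows C6-C4 measuring 2.45 Å at the transition state, against C6-C4 measuring 1.52 Å at the product end of the path. The blind forecast of 2.55 Å for C6-C4 at the transition state came out 0.10 Å too long, which counts as a hit.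

Now the other new bond, where you find C9-C7 measuring 2.28 Å, against C9-C7 measuring 1.51 Å at the product end of the path. The blind forecast of 2.22 Å for C9-C7 at the transition state came out 0.06 Å too short, which counts as a hit.

Set side by side, C6-C4 at the transition state, 2.45 Å, is longer than C9-C7, 2.28 Å.

Next come the electrons, and one definition belongs here: by bond order is meant the Wiberg bond order in the IAO basis, by charge the IAO charge, at B3LYP-D3(BJ)/def2-SVP.

How far have the new bonds come? The bond order of C6-C4 at the transition state, 0.23, and that of C9-C7, 0.28, are about the same. On average the two forming bonds stand at 26% of their change in bond order at the transition state, with a synchronicity of 0.92 at the transition state. C9-C7 and C6-C4 are about equally far along at the transition state. The blind forecast that the transition state would be early holds: the saddle point is early.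

Look also at the old framework, where the calculation has a C4-C7 bond order of 2.43 at the transition state, a C6-C8 bond order of 1.17 and a C9-N1 bond order of 1.39.

What about charge passing between the molecules? Partner A has given up 0.10 e of charge at the transition state, and partner B has taken up 0.10 e of charge at the transition state.

Now the energies, and you need their setting first. From here on, the setting, unless another is named: electronic energy, ωB97M-V/def2-TZVP//B3LYP-D3(BJ)/def2-SVP, the gas phase, with a barrier measured from the complex of the two partners.

What does it cost to bring each partner into its shape at the saddle point? The electronic distortion energy of partner A at B3LYP-D3(BJ)/def2-SVP in the gas phase, 8.8 kcal/mol, is smaller than that of partner B, 12.6 kcal/mol. Opposite that cost stands an electronic interaction energy of -17.0 kcal/mol between the two distorted partners at the transition state at B3LYP-D3(BJ)/def2-SVP in the gas phase.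

The balance of the whole step is a reaction energy of -62.3 kcal/mol at ωB97M-V/def2-TZVP//B3LYP-D3(BJ)/def2-SVP in the gas phase, in electronic energy, between the minima at the two ends of the path.

Now you can ask how high the climb is. Keeping the structures of the saddle point and of the minima on both sides as B3LYP-D3(BJ)/def2-SVP gave them, the barrier in electronic energy above the complex of the two partners in the gas phase is 14.4 kcal/mol at B3LYP-D3(BJ)/def2-SVP, 13.5 kcal/mol at B3LYP-D3(BJ)/6-31G(d), 14.7 kcal/mol at M06-2X/6-31G(d), 16.2 kcal/mol at ωB97X-D/6-311+G(d,p) and 15.1 kcal/mol at ωB97M-V/def2-TZVP. The blind forecast of 15.0 kcal/mol for the barrier in electronic energy above the complex of the two partners at ωB97M-V/def2-TZVP//B3LYP-D3(BJ)/def2-SVP in the gas phase came out 0.1 kcal/mol too low, which counts as a hit.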